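As drawn, `o1[cH:2][cH:8][cH:1][cH:4]1` is a five-membered ring whose oxygen is joined to C2 and C4, with C8 and C1 between them. In `COC(=O)[C:6](F)=[CH2:9]`, C6 carries a fluorine atom and a methyl ester group, while C9 is an unsubstituted methylene end. On the way to `COC(=O)[C@:6]1(F)[C@H:4]2O[C@H:2]([CH:8]=[CH:1]2)[CH2:9]1`, C2-C9 forms and C4-C6 forms. C8-C1 rises to a double bond, and C9-C6 drops to a single bond. The reacting atoms form a ring of six atoms at the transition state, which is the endo one, with the ester carbonyl group s-cis to the reacting C9-C6 double bond.

The forecaster reasoned that the diene would give up its cyclic stabilisation during the climb. It reasoned that the ester group should help the alkene react, and that the fluorine atom would do nothing to ease the climb. The barrier was therefore expected to lie somewhat above that of an ordinary activated cycloaddition. For the reaction energy, the forecaster argued that two new single bonds should release energy, and that the lost stabilisation and the bridged skeleton would take part of it back.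

A convention comes before any number: energies are given in electronic energy at ωB97M-V/def2-TZVP//B3LYP-D3(BJ)/def2-SVP in the gas phase, unless something else is named, and a barrier is counted from the separated molecules. For this saddle point the calculation finds a 20.4 kcal/mol barrier in electronic energy above the separated molecules at ωB97M-V/def2-TZVP//B3LYP-D3(BJ)/def2-SVP in the gas phase. On the height of the climb, the blind forecast of 20.5 kcal/mol for the barrier in electronic energy above the separated molecules at ωB97M-V/def2-TZVP//B3LYP-D3(BJ)/def2-SVP in the gas phase lies 0.1 kcal/mol over the calculated value and counts as a hit. The blind forecast of -15.0 kcal/mol for the reaction energy in electronic energy between the separate, relaxed molecules of the two sides at ωB97M-V/def2-TZVP//B3LYP-D3(BJ)/def2-SVP in the gas phase lies 1.4 kcal/mol under the calculated value and counts as a hit.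

The same saddle point can be quoted in other kinds of energy. With the vibrational ground state included, going from electronic energy to electronic energy with zero-point energy at B3LYP-D3(BJ)/def2-SVP in the gas phase raises the barrier, counted from the separated molecules, by 1.1 kcal/mol. Next, going from electronic energy to enthalpy at B3LYP-D3(BJ)/def2-SVP in the gas phase moves the barrier, counted from the separated molecules, by 0.5 kcal/mol, which counts as about the same. The free energy is a different matter: going from electronic energy to free energy (harmonic, 1 atm) at B3LYP-D3(BJ)/def2-SVP in the gas phase raises the barrier, counted from the separated molecules, by 13.9 kcal/mol. In the treatment of low modes after Grimme, each vibration's entropy is placed between that of a harmonic oscillator and that of a free rotor, closer to the rotor the softer the vibration, while zero-point energy and enthalpy stay harmonic. With that treatment, going from electronic energy to free energy (low modes after Grimme, 1 atm) at B3LYP-D3(BJ)/def2-SVP in the gas phase raises the barrier, counted from the separated molecules, by 14.2 kcal/mol.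

The level of theory is the other variable, with the geometries kept: on the geometries optimised at B3LYP-D3(BJ)/def2-SVP, the saddle point's and those of the minima on both sides, the barrier in electronic energy above the separated molecules in the gas phase comes to 16.9 kcal/mol at B3LYP-D3(BJ)/def2-SVP, 23.6 kcal/mol at B3LYP/6-31G(d), 22.5 kcal/mol at ωB97X-D/def2-TZVP and 20.4 kcal/mol at ωB97M-V/def2-TZVP. Against the geometry's own level, in electronic energy in the gas phase, the change from B3LYP-D3(BJ)/def2-SVP to B3LYP/6-31G(d)//B3LYP-D3(BJ)/def2-SVP raises the barrier, counted from the separated molecules, by 6.8 kcal/mol. Likewise, in electronic energy in the gas phase, the change from B3LYP-D3(BJ)/def2-SVP to ωB97X-D/def2-TZVP//B3LYP-D3(BJ)/def2-SVP raises the barrier, counted from the separated molecules, by 5.7 kcal/mol.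

Returning to the main level, with the softened low modes and the molar standard state, the step has a 32.7 kcal/mol barrier in free energy (low modes after Grimme, 1 M) above the separated molecules at ωB97M-V/def2-TZVP//B3LYP-D3(BJ)/def2-SVP in the gas phase.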